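`CC[CH:3]=[N+:8]=[N-:7].CS[CH:9]=[CH2:2]`

At the saddle point the reacting atoms C3, N8, N7, C2 and C9 form a ring of five atoms, and every bond that changes in this step lies in that ring. The case is the addition of `CCC=[N+]=[N-]` to `C=CSC`, written with labels as `CC[CH:3]=[N+:8]=[N-:7].CS[CH:9]=[CH2:2]>>CC[C@@H:3]1[N:8]=[N:7][CH2:2][C@@H:9]1SC`. The first molecule carries an ethyl group on C3 and ends in N7; the second carries a methylthio group on C9 and ends in the methylene carbon C2. Two bonds form: C3-C9 is a new bond between the two substituted carbons, and N7-C2 is a new bond between the two ends. Within the two molecules, C3-N8 drops to a single bond, and C9-C2 drops to a single bond. The product `CC[C@@H]1N=NC[C@@H]1SC` is a five-membered ring in which the ethyl and methylthio groups stand on neighbouring carbons.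

The saddle point and the minima on both sides were optimised at B3LYP-D3(BJ)/def2-SVP in the gas phase; every other level discussed below is a single point on those geometries. How high is the barrier, and by how much does the number differ when another level is named beside it? A convention is needed before any energy: unless something else is named, an energy here is an electronic energy at B3LYP-D3(BJ)/def2-SVP in the gas phase, and a barrier is counted from the separated molecules.

The shifts are taken in turn, starting with the dispersion term of the geometry's own level. The calculation finds that at B3LYP-D3(BJ)/def2-SVP, in electronic energy, the D3(BJ) dispersion term lowers the barrier, counted from the separated molecules, by 8.3 kcal/mol. Next come two other basis sets under the same name. With the first of them, in electronic energy in the gas phase, the change from B3LYP-D3(BJ)/def2-SVP to B3LYP-D3(BJ)/6-31G(d)//B3LYP-D3(BJ)/def2-SVP lowers the barrier, counted from the separated molecules, by 1.4 kcal/mol. With the second, in electronic energy in the gas phase, the change from B3LYP-D3(BJ)/def2-SVP to B3LYP-D3(BJ)/def2-TZVP//B3LYP-D3(BJ)/def2-SVP raises the barrier, counted from the separated molecules, by 3.1 kcal/mol. Two range-separated levels remain. For one, in electronic energy in the gas phase, the change from B3LYP-D3(BJ)/def2-SVP to ωB97M-V/def2-TZVP//B3LYP-D3(BJ)/def2-SVP raises the barrier, counted from the separated molecules, by 4.3 kcal/mol. For the other, in electronic energy in the gas phase, the change from B3LYP-D3(BJ)/def2-SVP to ωB97X-D/def2-TZVP//B3LYP-D3(BJ)/def2-SVP raises the barrier, counted from the separated molecules, by 6.5 kcal/mol.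

What these shifts show concerns this saddle point alone, and they carry no verdict on which number is to be quoted. The reaction energy is treated apart from the barrier, and for orientation the optimisation level yields a reaction energy of -34.1 kcal/mol in electronic energy between the separate, relaxed molecules of the two sides at B3LYP-D3(BJ)/def2-SVP in the gas phase. As for the barriers themselves, on the geometries optimised at B3LYP-D3(BJ)/def2-SVP, the saddle point's and those of the minima on both sides, the barrier in electronic energy above the separated molecules in the gas phase comes to 12.9 kcal/mol at B3LYP-D3(BJ)/def2-SVP, 21.2 kcal/mol at B3LYP/def2-SVP, 11.6 kcal/mol at B3LYP-D3(BJ)/6-31G(d), 16.1 kcal/mol at B3LYP-D3(BJ)/def2-TZVP, 17.2 kcal/mol at ωB97M-V/def2-TZVP and 19.5 kcal/mol at ωB97X-D/def2-TZVP.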